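Look at what sits on the reacting atoms in the step as drawn: `CCC(=O)c1cc[c:4]([O:5][C:1](SC)=[S:2])cc1>>CCC(=O)c1cc[c:4]([S:2][C:1](SC)=[O:5])cc1`. The step drawn here, read from left to right, is a 1,3 shift of an aryl group from oxygen to sulfur in O-aryl thiono compounds.

What is the molecule on the left? It is a benzene ring with two groups para to each other. The ring carbon C4 bears O5, and the ring carbon para to C4 bears a propanoyl group, a ketone carbonyl with an ethyl chain on it. What are the neighbours of C4? Two ring carbons and O5, and it carries no hydrogen. O5 links the ring to C1, the central carbon of a dithiocarbonate. C1 has a double bond to the thione sulfur S2 and a single bond to the sulfur of a methylthio group. None of the four labelled atoms bears a hydrogen.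

And the molecule on the right? It is an isomer of the left one and again a dithiocarbonate, but now S2 links the ring to C1, and O5 is a carbonyl oxygen on C1. C1 has two sulfur neighbours and one oxygen neighbour on this side, and the right side has two carbonyl groups, the ketone on the ring and the new one at C1.

Which bonds change? C4-S2 is the new bond, between the ring carbon and the sulfur. C4-O5 is lost, and C4 passes from O5 to S2. Inside the unit around C1, O5-C1 rises to a double bond and C1-S2 drops to a single bond.

One set of geometries, optimised at B3LYP-D3(BJ)/def2-SVP, serves both levels; reaction energies are differences between the reactant and the product, each at its lowest located minimum; the energies are electronic, in the gas phase. From B3LYP-D3(BJ)/def2-SVP to B3LYP-D3(BJ)/def2-TZVP this step's reaction energy goes from -13.2 kcal/mol to -15.5 kcal/mol; that is a shift of -2.3 kcal/mol. In this class, with 253 steps counted, the shift has a median of -2.4 kcal/mol, eight of ten from -2.9 kcal/mol to -2.2 kcal/mol; this step is among those counted and lies inside that span. On a further step of the class, take 2.4 kcal/mol off its reaction energy at B3LYP-D3(BJ)/def2-SVP to estimate the one at B3LYP-D3(BJ)/def2-TZVP, with a margin of 0.5 kcal/mol, that span's farthest reach from its median; the margin is on the shift between the two levels alone, not on how accurate either level is. This step by the rule: -13.2 kcal/mol less 2.4 kcal/mol comes to -15.6 kcal/mol, against -15.5 kcal/mol at B3LYP-D3(BJ)/def2-TZVP, a gap of 0.1 kcal/mol, inside the margin; the rule aside, 2.3 kcal/mol separates the value at B3LYP-D3(BJ)/def2-SVP from the value at B3LYP-D3(BJ)/def2-TZVP.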